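`CNC(=O)[C@H:8]([CH2:1][CH:5]=[CH2:6])[CH:7]=[CH2:4]`

C6-C4 has to form and C1-C8 has to break in `CNC(=O)[C@H:8]([CH2:1][CH:5]=[CH2:6])[CH:7]=[CH2:4]>>CNC(=O)/[CH:8]=[CH:7]\[CH2:4][CH2:6][CH:5]=[CH2:1]`. The step drawn here, read from left to right, is a Cope rearrangement. The reactant is an open chain with two terminal carbon-carbon double bonds, C6-C5 and C7-C4. Its one stereocentre, C8, bears a hydrogen, the carbonyl carbon of a methylamide group, the vinyl carbon C7 and the methylene carbon C1. C1 links C8 to C5, which carries one hydrogen and the terminal methylene carbon C6. C4, the other terminal methylene carbon, lies at the far end of the vinyl group on C8, and four atoms, C5, C1, C8 and C7, separate it from C6 along the chain. At the saddle point the reacting atoms form a ring of six atoms, in a chair. In the product, C6-C4 joins two carbons that are now methylene groups, and C6-C5 drops to a single bond, as does C7-C4. C5-C1 rises to a double bond with C1 as a new terminal methylene carbon. C8-C7 rises to a double bond too, drawn with the amide carbonyl carbon on C8 and C4 on C7 cis, and C8 is no longer a stereocentre.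

Barriers from the reactant at its lowest located minimum, in electronic energy, in the gas phase, on geometries optimised at B3LYP-D3(BJ)/def2-SVP. From M06-2X/def2-TZVP to ωB97M-V/def2-TZVP this step's barrier goes from 35.0 kcal/mol to 37.2 kcal/mol: by +2.2 kcal/mol. The class's own record, 506 steps computed alike: a median move of +2.2 kcal/mol, eight of ten from +1.8 kcal/mol to +2.8 kcal/mol: this step lies inside that span. Take the barrier at M06-2X/def2-TZVP of a next step computed alike and add the median of its class; the barrier at ωB97M-V/def2-TZVP should lie within 0.6 kcal/mol of that: it held in eight of ten or more of these steps. With nothing added this step's barriers at M06-2X/def2-TZVP and at ωB97M-V/def2-TZVP lie 2.2 kcal/mol apart; adding the median gives 37.2 kcal/mol and leaves 0.0 kcal/mol: within the allowance. This step is one of the 506 steps counted.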